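You asked: how high is the barrier of this step, when one saddle point can be quoted with several numbers? Let us take it patiently, starting from the drawing: `COCc1cccc[n:6]1.C#C[CH2:5][Br:7]>>C#C[CH2:5][n+:6]1ccccc1COC.[Br-:7]`. One molecule is a six-membered ring with one nitrogen in it. N6 is that nitrogen, and the ring carbon next to N6 carries the methoxymethyl group. The other molecule is a short chain of three carbons. C5 stands at one end of the chain, bonded to Br7 and to the carbon of the triple bond. On the right of the arrow N6 is bonded to C5 and carries a positive charge, and Br7 stands alone as an anion. So two bonds change: N6-C5 forms and C5-Br7 breaks.

As drawn, from left to right, this step is a Menshutkin-type alkylation of an azine at nitrogen by an alkyl halide.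

What might one guess from these structures alone? The forecaster reasoned that the triple bond next to C5 would help the attack at that carbon. It reasoned that bromide should be a good leaving group. Both effects, it thought, should bring the barrier below that of an ordinary primary alkyl bromide, but it was mistaken to count the leaving group, which is the same in the two cases. The forecaster expected the methoxymethyl group to work the other way. It thought that the ether oxygen would weaken the nitrogen a little as a nucleophile, and that the group would stand in the way of the attack. The forecaster concluded that the barrier should lie somewhat above that of the same ring without the group.

For the end of the step, the forecaster reasoned that the continuum should strongly stabilize the separated ions. It expected bromide to be well solvated and the positive charge to spread over the ring. It judged that the group next to N6 would cost some energy in the product, so the step should be a little less exothermic than for the ring without it. Still, the forecaster expected a step that runs downhill in electronic energy.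

Now to the numbers, with a word on the convention: energies are given in electronic energy at ωB97M-V/def2-TZVP//B3LYP-D3(BJ)/ma-def2-SVP (with p functions on hydrogen) in a conductor-like polarizable continuum model of acetonitrile, unless something else is named, and a barrier is counted from the separated molecules; the geometries were optimised in that medium too. Starting from the bare electronic energy, the calculation finds a barrier in electronic energy above the separated molecules at ωB97M-V/def2-TZVP//B3LYP-D3(BJ)/ma-def2-SVP (with p functions on hydrogen) in a conductor-like polarizable continuum model of acetonitrile that comes to 16.9 kcal/mol. As for the climb, the blind forecast of 20.0 kcal/mol for the barrier in electronic energy above the separated molecules at ωB97M-V/def2-TZVP//B3LYP-D3(BJ)/ma-def2-SVP (with p functions on hydrogen) in a conductor-like polarizable continuum model of acetonitrile was 3.1 kcal/mol too high.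

The same saddle point can now be quoted in other kinds of energy. Zero-point energy is the next kind to look at. Going from electronic energy to electronic energy with zero-point energy at B3LYP-D3(BJ)/ma-def2-SVP (with p functions on hydrogen) in a conductor-like polarizable continuum model of acetonitrile moves the barrier, counted from the separated molecules, by 0.6 kcal/mol, which counts as about the same. For enthalpy, the saddle point has a barrier in enthalpy above the separated molecules at ωB97M-V/def2-TZVP//B3LYP-D3(BJ)/ma-def2-SVP (with p functions on hydrogen) in a conductor-like polarizable continuum model of acetonitrile that comes to 17.7 kcal/mol. Free energy with harmonic modes comes next, and here the calculation reaches a barrier in free energy (harmonic, 1 atm) above the separated molecules at ωB97M-V/def2-TZVP//B3LYP-D3(BJ)/ma-def2-SVP (with p functions on hydrogen) in a conductor-like polarizable continuum model of acetonitrile that comes to 28.6 kcal/mol. Going from electronic energy to free energy (harmonic, 1 atm) at B3LYP-D3(BJ)/ma-def2-SVP (with p functions on hydrogen) in a conductor-like polarizable continuum model of acetonitrile raises the barrier, counted from the separated molecules, by 11.7 kcal/mol. Treating the low modes after Grimme yields a barrier in free energy (low modes after Grimme, 1 atm) above the separated molecules at ωB97M-V/def2-TZVP//B3LYP-D3(BJ)/ma-def2-SVP (with p functions on hydrogen) in a conductor-like polarizable continuum model of acetonitrile that comes to 30.0 kcal/mol.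

One choice remains. The standard state of a free energy for dissolved molecules is the reference pressure or concentration at which each species is taken to be present, and the zero of that free energy depends on it. With the other standard state, the harmonic treatment has a barrier in free energy (harmonic, 1 M) above the separated molecules at ωB97M-V/def2-TZVP//B3LYP-D3(BJ)/ma-def2-SVP (with p functions on hydrogen) in a conductor-like polarizable continuum model of acetonitrile that comes to 26.7 kcal/mol. The treatment after Grimme then has a barrier in free energy (low modes after Grimme, 1 M) above the separated molecules at ωB97M-V/def2-TZVP//B3LYP-D3(BJ)/ma-def2-SVP (with p functions on hydrogen) in a conductor-like polarizable continuum model of acetonitrile that comes to 28.1 kcal/mol.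

That leaves the place where the step leads. The path closes with a reaction energy in electronic energy between the minima at the two ends of the path at ωB97M-V/def2-TZVP//B3LYP-D3(BJ)/ma-def2-SVP (with p functions on hydrogen) in a conductor-like polarizable continuum model of acetonitrile that comes to -15.8 kcal/mol. The path also shows a reaction energy in electronic energy between the minima at the two ends of the path at B3LYP-D3(BJ)/ma-def2-SVP (with p functions on hydrogen) in a conductor-like polarizable continuum model of acetonitrile that comes to -19.3 kcal/mol. The two sides show a reaction energy in electronic energy between the separate, relaxed molecules of the two sides at ωB97M-V/def2-TZVP//B3LYP-D3(BJ)/ma-def2-SVP (with p functions on hydrogen) in a conductor-like polarizable continuum model of acetonitrile that comes to -13.9 kcal/mol. The blind forecast of -12.0 kcal/mol for the reaction energy in electronic energy between the separate, relaxed molecules of the two sides at ωB97M-V/def2-TZVP//B3LYP-D3(BJ)/ma-def2-SVP (with p functions on hydrogen) in a conductor-like polarizable continuum model of acetonitrile was 1.9 kcal/mol too high, which counts as a hit.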